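`[N-:3]=[N+:4]=[O:1].CCOC(=O)[C:5]1=[CH:6]CCCC1>>CCOC(=O)[C@@:5]12CCCC[C@@H:6]1[N:3]=[N:4][O:1]2`

`[N-:3]=[N+:4]=[O:1].CCC[C:5]1=[CH:6]CCCC1>>CCC[C@:5]12CCCC[C@H:6]1[N:3]=[N:4][O:1]2`

Each of the two reactions drawn here, read from left to right, is a 1,3-dipolar cycloaddition of nitrous oxide to an alkene.

The ethoxycarbonyl member and the propyl member share one partner, nitrous oxide, a chain of three atoms with N3 at one end, N4 in the middle and O1 at the other end. As drawn, N3 carries the formal minus charge and N4 the formal plus charge. The other partner is built on the same frame in both members: a six-membered carbon ring with one double bond, C5-C6, and four plain methylene groups. C6 carries one hydrogen. In both members, the two ends of the chain add across that double bond. Two bonds form, O1-C5 and N3-C6. C5-C6 drops to a single bond, and O1-N4 drops to a single bond. No atom is lost.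

The one group that is changed sits directly on C5, an atom that takes on a new bond. The ethoxycarbonyl member has an ethyl ester there, attached through its carbonyl carbon; the propyl member has an unbranched chain of three carbons. Each product has two fused rings: the original six-membered ring and a new five-membered ring of O1, N4, N3, C6 and C5, with a double bond between N3 and N4. The two rings share C5-C6, and the varied group stays on C5, which is bonded to O1.

The numbers compared are electronic energies in the gas phase; both levels use one set of geometries, optimised at B3LYP-D3(BJ)/def2-SVP; the zero of both barriers is the separated molecules; at 1.0 kcal/mol or less a gap counts as too close to call.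

At B3LYP/def2-SVP the barrier is 31.6 kcal/mol for the ethoxycarbonyl member and 29.7 kcal/mol for the propyl member; the propyl member's is the lower by 1.9 kcal/mol.

The ethoxycarbonyl member's barrier stands at 25.3 kcal/mol and the propyl member's at 23.2 kcal/mol at B3LYP-D3(BJ)/def2-SVP: the propyl member has the lower barrier, by 2.1 kcal/mol.

With the change of level the ethoxycarbonyl member's barrier moves by -6.3 kcal/mol and the propyl member's by -6.5 kcal/mol: the gap (the propyl member's barrier less the ethoxycarbonyl member's) goes from -1.9 kcal/mol to -2.1 kcal/mol and so moves by 0.2 kcal/mol.

With 214 pairs of 201 reactions of this class counted, a single barrier moves by a median of 5.6 kcal/mol, the gap of a pair by a median of 0.4 kcal/mol, signs left aside; eight of ten gaps stay within 0.8 kcal/mol; counted over the 111 pairs whose gap is called at B3LYP/def2-SVP: the same order at B3LYP-D3(BJ)/def2-SVP in 100, the other order in none, too close to call in 11; this pair is among those counted.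

As for a further pair of this class, what the gap is at B3LYP/def2-SVP serves as the estimate at B3LYP-D3(BJ)/def2-SVP, and eight of ten stay within 0.8 kcal/mol of that; against a gap's 0.4 kcal/mol, a barrier's own median move is 5.6 kcal/mol: twice as much or more; none of these numbers says how accurate either level is.

The gap of this pair moves by 0.2 kcal/mol, which lies within the 0.8 kcal/mol that covers eight cases of ten; the pair's order holds: the propyl member has the lower barrier at B3LYP/def2-SVP and at B3LYP-D3(BJ)/def2-SVP.

How often such an estimate holds was counted on some computed cases of the class; for further cases it may hold less often.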